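Which groups sit at the reacting atoms of `[CH:6]#[N+:9][CH2-:4].COc1ccc([C:7]#[CH:3])cc1>>COc1ccc([C:7]2=[CH:3][CH2:4][N:9]=[CH:6]2)cc1`? On the alkyne `[CH:3]#[C:7]c1ccc(OC)cc1`, C7 carries a phenyl ring with a methoxy group para to the triple bond, and C3, at the other end of that triple bond, carries one hydrogen. On the three-atom partner `[CH:6]#[N+:9][CH2-:4]`, C6 carries one hydrogen and C4 is a methylene end with two hydrogens. The positive formal charge stands on N9 and the negative one on C4.

As drawn, from left to right, this step is a 1,3-dipolar cycloaddition of a nitrile ylide to an alkyne.

What stands on the right side? It holds one molecule, `COc1ccc([C:7]2=[CH:3][CH2:4][N:9]=[CH:6]2)cc1`, and its new ring has five atoms: four carbons and one nitrogen. The phenyl ring with its methoxy group hangs from that ring at C7.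

Which bonds are new? Two bonds form. C6-C7 is a new bond between the carbon end of the ylide that bears one hydrogen and the alkyne carbon that bears the aryl group. C4-C3 is a new bond between the methylene end and the alkyne carbon that bears hydrogen.

Which bonds are gone? No bond breaks outright. C7-C3 is a triple bond on the left and a double bond on the right. The carbon-nitrogen triple bond of the ylide is a double bond in the ring. Neither formal charge appears in the product.

The geometries, the harmonic frequencies and the energies all come from one level, B3LYP-D3(BJ)/def2-SVP in the gas phase; each reaction energy is the difference between the separate, relaxed molecules of the two sides: what the product side has, less what the reactant side has; throughout this class two molecules become one. This step has an electronic reaction energy of -91.6 kcal/mol; with zero-point energy it stands at -85.3 kcal/mol: a correction of +6.3 kcal/mol. The correction is a change in zero-point energy, the energy that every vibration keeps even at absolute zero: one molecule made from two has more vibrations than the two had together. Taking every class together, over 22,029 computed steps in which two molecules become one, none larger than 28 non-hydrogen atoms, the correction has a median of +4.5 kcal/mol, and four in five lie between +3.4 kcal/mol and +5.6 kcal/mol; a step of an unknown class can go by this: add 4.5 kcal/mol to its electronic reaction energy, give or take 1.1 kcal/mol. That count is mostly of cycloadditions, though, and a whole class of any kind can lie outside its margin. +5.7 kcal/mol is the median correction of 296 counted steps of this one class; four in five of them lie from +5.4 kcal/mol to +6.4 kcal/mol; this step's own correction lies inside that range. The reaction energy with zero-point energy of a further step of this class is estimated by its electronic reaction energy plus 5.7 kcal/mol, the margin being 0.7 kcal/mol, that range's farthest reach from its median; such a margin covers the correction alone and says nothing of how accurate either reaction energy is. On this step, by the count of molecules alone, -91.6 kcal/mol plus 4.5 kcal/mol gives -87.1 kcal/mol, 1.8 kcal/mol from the computed -85.3 kcal/mol: outside the count's margin of 1.1 kcal/mol. With the class's median instead, -91.6 kcal/mol plus 5.7 kcal/mol makes -85.9 kcal/mol, 0.6 kcal/mol away from the computed -85.3 kcal/mol, inside the class's margin of 0.7 kcal/mol; of the two the class's rule lands nearer.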